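In `COC(=O)[C:4](/[CH:5]=[CH:1]/c1ccncc1)=[N+:9]=[N-:6]>>COC(=O)[C:4]1=[CH:5][C@@H:1](c2ccncc2)[N:6]=[N:9]1`, the bond that has to be made is C1-N6, and the drawing shows no bond that breaks. The step drawn here, read from left to right, is a 1,5-electrocyclisation of a vinyldiazo compound to a 3H-pyrazole. The reactant `COC(=O)[C:4](/[CH:5]=[CH:1]/c1ccncc1)=[N+:9]=[N-:6]` is a methyl ester whose alpha carbon, C4, bears the ester group, the vinyl carbon C5 and the diazo nitrogen N9. N9 carries the formal positive charge and the terminal nitrogen N6 the formal negative charge. C5 and C1 each bear one hydrogen, and C1 also bears a pyridine ring, joined through the ring carbon opposite the pyridine nitrogen. Across the double bond C1-C5, the pyridine ring and C4 are drawn trans. The open chain N6, N9, C4, C5, C1 holds five atoms, and its two ends, N6 and C1, are the atoms that become bonded. In the same step, C1-C5 drops to a single bond and C5-C4 rises to a double bond, while the link between C4 and N9, drawn double in the reactant, is drawn single in the product. The product `COC(=O)[C:4]1=[CH:5][C@@H:1](c2ccncc2)[N:6]=[N:9]1` has a new five-membered ring of three carbons and two nitrogens and carries no formal charges. C1 is now a saturated ring carbon and a stereocentre, bearing its hydrogen, the pyridine ring and N6.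

Barriers from the reactant at its lowest located minimum, in electronic energy, in the gas phase, on geometries optimised at B3LYP-D3(BJ)/def2-SVP. This step's barrier reads 29.1 kcal/mol at B3LYP/def2-SVP and 28.2 kcal/mol at B3LYP-D3(BJ)/def2-SVP, a move by -0.9 kcal/mol. For that change the class's median is -0.3 kcal/mol over 65 steps computed alike; eight of ten lie between -0.7 kcal/mol and -0.1 kcal/mol; this step lies under the lower end of that span. The class's median move is small, -0.3 kcal/mol, so it is the allowance that counts; what carries over to a next step computed alike is the barrier at B3LYP/def2-SVP plus the class's median, with an allowance of 0.4 kcal/mol, as an estimate of the barrier at B3LYP-D3(BJ)/def2-SVP: in the class itself that held for eight of ten or more of the steps. Taken as it is, this step's barrier at B3LYP/def2-SVP misses the one at B3LYP-D3(BJ)/def2-SVP by 0.9 kcal/mol; adding the median gives 28.8 kcal/mol and leaves 0.6 kcal/mol: outside the allowance. This step belongs to the 65 steps counted.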